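In `C[C@@H:2]1[N:1]=[N:7][CH2:6][CH:9]=[C:8]1Oc1ccccc1`, a methyl group and a hydrogen sit on C2, and a phenoxy group sits on C8, the next ring atom. The six-membered ring runs C2, N1, N7, C6, C9, C8 and back to C2, and it holds two double bonds: N7-N1 between the two nitrogens, and C8-C9 between the carbon with the phenoxy group and a carbon with one hydrogen. C6 is a methylene group with no other substituent, and its ring neighbours are N7 and C9. C2 is the one stereocentre of the ring, and its configuration is drawn. The reaction as drawn is `C[C@@H:2]1[N:1]=[N:7][CH2:6][CH:9]=[C:8]1Oc1ccccc1>>C/[CH:2]=[C:8](\Oc1ccccc1)[CH:9]=[CH2:6].[N:1]#[N:7]`. As drawn, from left to right, this step is a retro-Diels-Alder loss of dinitrogen from a 3,6-dihydropyridazine to a diene. The two carbon-nitrogen bonds of the ring are the bonds that break: C2-N1 at the substituted carbon and C6-N7 at the methylene group. The two nitrogens leave as one molecule, `[N:1]#[N:7]`, in which N7-N1 rises to a triple bond. In the carbon fragment, C2-C8 rises to a double bond, C9-C6 rises to a double bond, and C8-C9 drops to a single bond. The open chain `[CH2:6]=[CH:9]/[C:8](=[CH:2]/C)Oc1ccccc1` is new: C2 now bears the methyl group and one hydrogen at the end of one double bond, C6 is a terminal methylene group at the end of the other, and the phenoxy group stays on C8, an inner carbon of the diene. The drawn configuration at C2 gives way to a drawn geometry at the C2-C8 double bond. The phenyl ring and the methyl group take part in none of these bond changes. Both barriers are electronic energies in the gas phase, counted from the reactant at its lowest located minimum, on geometries from B3LYP-D3(BJ)/def2-SVP. 8.1 kcal/mol at B3LYP-D3(BJ)/def2-SVP, 7.4 kcal/mol at B3LYP-D3(BJ)/def2-TZVP: this step's barrier moves by -0.7 kcal/mol between the two. Eight of ten of the 326 steps of its class computed alike show a move between -2.0 kcal/mol and -1.2 kcal/mol, with a median of -1.7 kcal/mol: this step lies over the upper end of that span. The barrier at B3LYP-D3(BJ)/def2-SVP with the class's median added came within 0.5 kcal/mol of the barrier at B3LYP-D3(BJ)/def2-TZVP in eight of ten or more of these steps: allow for as much on a next step of the class. This step's own sum, 6.4 kcal/mol, misses its barrier at B3LYP-D3(BJ)/def2-TZVP by 1.0 kcal/mol: more than the allowance.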